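`CO[C:6]1=[C:1](C)[C@H:9]2CC[C@@H:8]1[C:7]2=[O:3]`

Let us start with the groups. We have a methoxy group on C6 and a methyl group on C1, the two ends of the ring double bond. Next to them sit the bridgeheads: C8 beside C6 and C9 beside C1. Between C8 and C9 stands the carbonyl carbon C7, a one-atom bridge across a six-membered ring, with O3 on it.

Here is the step as drawn: `CO[C:6]1=[C:1](C)[C@H:9]2CC[C@@H:8]1[C:7]2=[O:3]>>CO[C:6]1=[CH:8]CC[CH:9]=[C:1]1C.[C-:7]#[O+:3]`.

The step drawn here, read from left to right, is a cheletropic loss of carbon monoxide from a cyclic ketone to a diene.

Reading the two sides, we see that C9-C7 and C8-C7 break, and C7 leaves with O3. C9-C1 and C6-C8 rise to double bonds, C1-C6 drops to a single bond, and C7-O3 rises to the triple bond of carbon monoxide.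

What would one expect from these structures alone? The forecaster reasoned that the one-atom bridge would have compressed angles and weak bonds to C7. It argued that the triple bond and a conjugated diene should outweigh the two bonds lost, so the step should run clearly downhill. The forecaster thought that the ring double bond would assist the breaking bonds, so the saddle point should need only partial stretching. The methoxy and methyl groups were expected to take a little off the barrier.

How high is the climb? Before we write any energy on the board: barriers are counted from the reactant at its lowest located minimum; unless something else is named they are given in electronic energy, in the gas phase, at ωB97M-V/def2-TZVP//B3LYP-D3(BJ)/def2-SVP. For this saddle point the calculation finds a barrier of 37.0 kcal/mol in electronic energy above the reactant at its lowest located minimum at ωB97M-V/def2-TZVP//B3LYP-D3(BJ)/def2-SVP in the gas phase. The blind forecast of 23.0 kcal/mol for the barrier in electronic energy above the reactant at its lowest located minimum at ωB97M-V/def2-TZVP//B3LYP-D3(BJ)/def2-SVP in the gas phase was 14.0 kcal/mol too low.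

We now take a second starting point, and the saddle point carries a barrier of 37.0 kcal/mol in electronic energy above the minimum at the reactant end of the path at ωB97M-V/def2-TZVP//B3LYP-D3(BJ)/def2-SVP in the gas phase.

Next we keep the geometries and change the level: the barrier in electronic energy above the reactant at its lowest located minimum in the gas phase, always with the saddle point and the minima on both sides as optimised at B3LYP-D3(BJ)/def2-SVP, comes to 33.6 kcal/mol at B3LYP-D3(BJ)/def2-SVP, 34.3 kcal/mol at M06-2X/6-311+G(d,p), 39.1 kcal/mol at ωB97X-D/6-311+G(d,p), 38.9 kcal/mol at ωB97X-D/def2-TZVP and 37.0 kcal/mol at ωB97M-V/def2-TZVP. Now the shifts, one at a time: going from B3LYP-D3(BJ)/def2-SVP to M06-2X/6-311+G(d,p)//B3LYP-D3(BJ)/def2-SVP, in electronic energy in the gas phase, moves the barrier, counted from the reactant at its lowest located minimum, by 0.7 kcal/mol, which counts as about the same. Going from B3LYP-D3(BJ)/def2-SVP to ωB97X-D/6-311+G(d,p)//B3LYP-D3(BJ)/def2-SVP, in electronic energy in the gas phase, raises the barrier, counted from the reactant at its lowest located minimum, by 5.6 kcal/mol. Going from B3LYP-D3(BJ)/def2-SVP to ωB97X-D/def2-TZVP//B3LYP-D3(BJ)/def2-SVP, in electronic energy in the gas phase, raises the barrier, counted from the reactant at its lowest located minimum, by 5.3 kcal/mol.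

Last, we surround the molecule with a continuum. Going from the gas phase to a conductor-like polarizable continuum model of toluene at B3LYP-D3(BJ)/def2-SVP, in electronic energy, raises the barrier, counted from the reactant at its lowest located minimum, by 1.1 kcal/mol. Going from the gas phase to the SMD (solvation model based on density) continuum model of toluene at B3LYP-D3(BJ)/def2-SVP, in electronic energy, raises the barrier, counted from the reactant at its lowest located minimum, by 1.9 kcal/mol. We turn to the second solvent. Going from the gas phase to a conductor-like polarizable continuum model of acetonitrile at B3LYP-D3(BJ)/def2-SVP, in electronic energy, raises the barrier, counted from the reactant at its lowest located minimum, by 1.9 kcal/mol. Going from the gas phase to the SMD (solvation model based on density) continuum model of acetonitrile at B3LYP-D3(BJ)/def2-SVP, in electronic energy, raises the barrier, counted from the reactant at its lowest located minimum, by 2.7 kcal/mol.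

Where does the step lead? The path ends with a reaction energy in electronic energy between the minima at the two ends of the path at ωB97M-V/def2-TZVP//B3LYP-D3(BJ)/def2-SVP in the gas phase that comes to 2.1 kcal/mol. We also note a reaction energy in electronic energy between the minima at the two ends of the path at B3LYP-D3(BJ)/def2-SVP in the gas phase that comes to 4.3 kcal/mol. We then write down a reaction energy in electronic energy between the separate, relaxed molecules of the two sides at ωB97M-V/def2-TZVP//B3LYP-D3(BJ)/def2-SVP in the gas phase that comes to 4.6 kcal/mol. The blind forecast of -22.0 kcal/mol for the reaction energy in electronic energy between the separate, relaxed molecules of the two sides at ωB97M-V/def2-TZVP//B3LYP-D3(BJ)/def2-SVP in the gas phase was 26.6 kcal/mol too low.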